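Which bonds have to be made and broken, named by their labelled atoms, is read off the reaction as drawn: `CN(C)C(=O)[CH:8]=[N+:2]=[N-:3].FC(F)[C:4]#[CH:1]>>CN(C)C(=O)[C@H:8]1[N:2]=[N:3][C:4](C(F)F)=[CH:1]1`. The step drawn here, read from left to right, is a 1,3-dipolar cycloaddition of a diazo compound to an alkyne. The left side holds two molecules. The diazo compound carries a dimethylamide group, through its carbonyl carbon, on C8, and C8 also bears one hydrogen; the chain C8, N2, N3 is drawn with two double bonds, a formal positive charge on N2 and a formal negative charge on N3. The alkyne is terminal: C1 bears a hydrogen, C4 bears a difluoromethyl group, and a triple bond joins the two. The right side holds one neutral molecule, a ring of five atoms running C8, N2, N3, C4, C1. C8-C1 forms, joining the diazo carbon to the hydrogen-bearing alkyne carbon. N3-C4 forms, joining the terminal nitrogen to the carbon with the difluoromethyl group. C8-N2 drops to a single bond, and C1-C4 drops to a double bond. No atom leaves either molecule, and neither formal charge remains on the right side. C8, bonded in the ring to C1 and N2 and outside it to the carbonyl carbon and its hydrogen, is a stereocentre, drawn as one configuration. Electronic energies in the gas phase are used throughout; reaction energies are differences between the separate, relaxed molecules of the two sides; both levels are run on one set of geometries, from B3LYP-D3(BJ)/def2-SVP. This step's reaction energy reads -48.9 kcal/mol at M06-2X/def2-TZVP and -53.6 kcal/mol at ωB97M-V/def2-TZVP: a shift of -4.7 kcal/mol. Within the class, over 479 counted steps, the median shift is -5.3 kcal/mol and eight of ten fall between -6.2 kcal/mol and -4.4 kcal/mol; among those counted, this step lies inside that span. For a further step of this class, take 5.3 kcal/mol off the value at M06-2X/def2-TZVP, and the result estimates its reaction energy at ωB97M-V/def2-TZVP, with a margin of 0.9 kcal/mol, as far as that span reaches from the median; what the margin covers is the shift's spread among the counted steps, not the error of either level. Worked on this step, -48.9 kcal/mol less 5.3 kcal/mol makes -54.2 kcal/mol, where ωB97M-V/def2-TZVP gives -53.6 kcal/mol; 0.6 kcal/mol apart, inside the margin.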